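`C[N+:1]([B-:2](F)(F)[CH2:4][C:7](C(F)(F)F)=[CH2:5])=[CH2:9]>>C[N:1]([B:2](F)F)[CH2:9][CH2:5][C:7](C(F)(F)F)=[CH2:4]`

`C[N+:1]([B-:2](F)(F)[CH2:4][C:7](c1ccco1)=[CH2:5])=[CH2:9]>>C[N:1]([B:2](F)F)[CH2:9][CH2:5][C:7](c1ccco1)=[CH2:4]`

Each of the two reactions drawn here, read from left to right, is a transfer of the allyl group from boron to the imine carbon within the adduct of an allylborane with an imine, over a ring of six, giving an aminoborane.

Both reactions share one skeleton and one change of bonds. In the trifluoromethyl member and in the 2-furyl member alike, the reactant carries a positive formal charge on N1 and a negative one on B2. N1 bears a methyl group and is joined by a double bond to the methylene carbon C9. B2 bears two fluorines and the methylene carbon C4, and C4 is attached to C7, whose double bond runs to the terminal methylene carbon C5. The ring of six runs through N1, B2, C4, C7, C5 and C9. In each member C5-C9 forms and C4-B2 breaks. Within the same ring, C5-C7 drops to a single bond, C7-C4 rises to a double bond and N1-C9 drops to a single bond. The one group changed is the substituent on C7: a trifluoromethyl group in the trifluoromethyl member, a 2-furyl group in the 2-furyl member. C7 is a ring atom that keeps its three neighbours, and it stands next to both C5, the carbon of the new bond, and C4, the carbon of the broken bond. Each product is a neutral aminoborane: N1 carries the methyl group, a difluoroboryl group and C9; C9 is bonded to C5, and C5 to C7, whose double bond now runs to C4.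

All barriers here are electronic energies in the gas phase; the zero of both barriers is the reactant at its lowest located minimum; a gap is called only where it is larger than 1.0 kcal/mol; no structure is optimised anew for either level: the geometries are those of B3LYP-D3(BJ)/def2-SVP. At M06-2X/def2-TZVP, the trifluoromethyl member has a barrier of 12.7 kcal/mol and the 2-furyl member one of 6.6 kcal/mol; the gap is 6.1 kcal/mol, and the lower barrier is the 2-furyl member's. At ωB97M-V/def2-TZVP one finds a barrier of 13.6 kcal/mol for the trifluoromethyl member and of 7.0 kcal/mol for the 2-furyl member; the gap is 6.6 kcal/mol, and the lower barrier is the 2-furyl member's. Set against M06-2X/def2-TZVP, ωB97M-V/def2-TZVP moves the trifluoromethyl member's barrier by +0.9 kcal/mol and the 2-furyl member's by +0.4 kcal/mol; the gap between the two, counted as the 2-furyl member's barrier less the trifluoromethyl member's, changes from -6.1 kcal/mol to -6.6 kcal/mol, by 0.5 kcal/mol. Across 182 counted pairs of 134 reactions in this class, a barrier's move has a median size of 0.9 kcal/mol, a gap's move one of 0.2 kcal/mol, and eight of ten gaps move by no more than 0.4 kcal/mol; taken over the 130 pairs whose gap is called at M06-2X/def2-TZVP: the same order at ωB97M-V/def2-TZVP in 127, the other order in none, too close to call in 3; this pair is among those counted. With a further pair of the class in view, the gap at ωB97M-V/def2-TZVP is estimated as the gap at M06-2X/def2-TZVP, plus or minus 0.4 kcal/mol in eight cases of ten; the barriers themselves move at least twice as far: 0.9 kcal/mol in the median against 0.2 kcal/mol; these numbers are on the change of level alone, not on how true either level is. For this pair the gap's move is 0.5 kcal/mol: beyond the 0.4 kcal/mol that covers eight cases of ten; the order of the two holds, with the 2-furyl member the lower at M06-2X/def2-TZVP as at ωB97M-V/def2-TZVP.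

How often such an estimate holds was counted on some computed cases of the class; for further cases it may hold less often.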